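`CC(C)C[C:6]1=[C:5](C)[CH2:8][S@@:3](=O)[O:9][CH2:4]1`

My notes quote several different barriers for one saddle point, so which number is "the barrier"?

Take the bonds first: C8-S3 and C4-O9 have to break in `CC(C)C[C:6]1=[C:5](C)[CH2:8][S@@:3](=O)[O:9][CH2:4]1>>CC(C)C[C:6]([C:5](C)=[CH2:8])=[CH2:4].O=[S:3]=[O:9]`. Read the ring of the reactant atom by atom. C6 and C5 share the double bond, C5 is joined to C8, C8 to S3, S3 to O9, O9 to C4, and C4 closes the ring at C6, six atoms in all. C5 carries a methyl group, C6 carries the isobutyl group, and S3 carries a second oxygen. In the same step C8-C5 rises to a double bond, C6-C4 rises to a double bond, and C5-C6 drops to a single bond. O9-S3 rises to a double bond in the small molecule that leaves.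

The step drawn here, read from left to right, is a retro-hetero-Diels-Alder loss of sulfur dioxide from a sultine to a diene.

Now your question can be split into smaller ones. How high is the saddle point of this step? How far does that number move when the same structures are evaluated by another method? How far does it move once a continuum surrounds the molecule? And where does the path end?

Here is our convention: unless the sentence names something else, read every energy as electronic energy at ωB97M-V/def2-TZVP on geometries from B3LYP-D3(BJ)/def2-SVP in the gas phase and every barrier as measured from the reactant at its lowest located minimum. On that footing the saddle point stands at a 24.1 kcal/mol barrier in electronic energy above the reactant at its lowest located minimum at ωB97M-V/def2-TZVP//B3LYP-D3(BJ)/def2-SVP in the gas phase.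

Next, hold the structures still and change the method. One set of structures, the saddle point and the minima on both sides as optimised at B3LYP-D3(BJ)/def2-SVP, gives a barrier in electronic energy above the reactant at its lowest located minimum in the gas phase of 21.3 kcal/mol at B3LYP-D3(BJ)/def2-SVP, 19.7 kcal/mol at B3LYP-D3(BJ)/6-31G(d), 15.3 kcal/mol at B3LYP-D3(BJ)/def2-TZVP, 26.5 kcal/mol at PBE0-D3(BJ)/def2-SVP and 24.1 kcal/mol at ωB97M-V/def2-TZVP. Keep in mind what stays fixed here: the same atoms in the same places, priced by a different method each time.

Each of these can also be read as a shift against the level that produced the geometries. Take the smaller basis set comparison: from B3LYP-D3(BJ)/def2-SVP to B3LYP-D3(BJ)/6-31G(d)//B3LYP-D3(BJ)/def2-SVP the barrier, counted from the reactant at its lowest located minimum, falls by 1.6 kcal/mol; both barriers are in electronic energy in the gas phase. Going on to the triple-zeta comparison, from B3LYP-D3(BJ)/def2-SVP to B3LYP-D3(BJ)/def2-TZVP//B3LYP-D3(BJ)/def2-SVP the barrier, counted from the reactant at its lowest located minimum, falls by 6.0 kcal/mol; both barriers are in electronic energy in the gas phase. A change of functional comes next, and here from B3LYP-D3(BJ)/def2-SVP to PBE0-D3(BJ)/def2-SVP//B3LYP-D3(BJ)/def2-SVP the barrier, counted from the reactant at its lowest located minimum, rises by 5.2 kcal/mol; both barriers are in electronic energy in the gas phase.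

Now surround the molecule with a continuum. With the first model of the surroundings, the barrier, counted from the reactant at its lowest located minimum, moves by 0.5 kcal/mol on the way from the gas phase into a conductor-like polarizable continuum model of toluene, at B3LYP-D3(BJ)/def2-SVP, in electronic energy: the two values count as about the same. With a second model, the barrier, counted from the reactant at its lowest located minimum, moves by 0.1 kcal/mol on the way from the gas phase into the SMD (solvation model based on density) continuum model of toluene, at B3LYP-D3(BJ)/def2-SVP, in electronic energy: the two values count as about the same. Changing the surrounding medium once again, the barrier, counted from the reactant at its lowest located minimum, moves by 0.6 kcal/mol on the way from the gas phase into the SMD (solvation model based on density) continuum model of acetonitrile, at B3LYP-D3(BJ)/def2-SVP, in electronic energy: the two values count as about the same.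

That leaves the end of the path, where the diene and sulfur dioxide stand apart.

The step has a reaction energy of 5.6 kcal/mol in electronic energy between the minima at the two ends of the path at B3LYP-D3(BJ)/def2-SVP in the gas phase. It also has a reaction energy of 2.7 kcal/mol in electronic energy between the minima at the two ends of the path at ωB97M-V/def2-TZVP//B3LYP-D3(BJ)/def2-SVP in the gas phase.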